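`C[C:6](=[O:3])[C@H:2](c1ccccn1)[SiH:5](C)C>>C/[C:6]([O:3][SiH:5](C)C)=[CH:2]\c1ccccn1`

`C[C:6](=[O:3])[C@H:2](C(F)(F)F)[SiH:5](C)C>>C/[C:6]([O:3][SiH:5](C)C)=[CH:2]\C(F)(F)F`

Each of the two reactions drawn here, read from left to right, is a 1,3-shift of a silyl group from carbon to oxygen.

A single group separates the two structures: the 2-pyridyl member carries a pyridine ring on C2, attached through the ring carbon next to the nitrogen, and the trifluoromethyl member carries on C2 a carbon bearing three fluorine atoms. Each reactant is a ketone. Its carbonyl carbon C6 is double-bonded to O3 and bears a methyl group. The neighbouring carbon C2 holds one hydrogen, the varied group and the silicon atom Si5, which in turn bears two methyl groups and one hydrogen. In both members the Si5-O3 bond forms and the Si5-C2 bond breaks, so the silyl group passes from carbon to oxygen. C2-C6 rises to a double bond, and C6-O3 drops to a single bond. The varied group stands directly on C2, an atom of the reacting set that gives up its bond to silicon, and one bond away from C6. Each product is a silyl enol ether: O3 links C6 to Si5, C6 keeps its methyl group, and C2 keeps its hydrogen and the varied group.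

All barriers here are electronic energies from one level, B3LYP-D3(BJ)/def2-SVP; one set of geometries, from the gas phase, serves both media; which barrier is the lower is said only for gaps over 1.0 kcal/mol; either member's barrier starts from the reactant at its lowest located minimum.

For the 2-pyridyl member the barrier in the gas phase is 27.0 kcal/mol, for the trifluoromethyl member it is 29.6 kcal/mol; between the two lies a gap of 2.6 kcal/mol, the 2-pyridyl member being the lower.

The 2-pyridyl member's barrier stands at 27.9 kcal/mol and the trifluoromethyl member's at 29.6 kcal/mol in a conductor-like polarizable continuum model of acetonitrile, a gap of 1.7 kcal/mol with the 2-pyridyl member as the lower.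

From the gas phase to the conductor-like model of acetonitrile the 2-pyridyl member's barrier moves by +0.9 kcal/mol and the trifluoromethyl member's by 0.0 kcal/mol; the trifluoromethyl member's barrier less the 2-pyridyl member's makes a gap of +2.6 kcal/mol before the change and of +1.7 kcal/mol after, a move of 0.9 kcal/mol.

Across 196 counted pairs of 185 reactions in this class, 0.8 kcal/mol is the median size of a barrier's move and 0.5 kcal/mol that of a gap's; eight of ten gaps move by 0.9 kcal/mol or less; where the gap is called in the gas phase, in 127 pairs, the order holds in the conductor-like model of acetonitrile in 114, turns in none and is too close to call in 13; the count takes in this pair too.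

Where a further pair of the class comes in, what the gap is in the gas phase serves as the estimate in the conductor-like model of acetonitrile, and eight of ten stay within 0.9 kcal/mol of that; the barriers themselves move somewhat further: 0.8 kcal/mol in the median against 0.5 kcal/mol, less than twice as far; these numbers are on the change of medium alone, not on how true the continuum model is.

Here the gap moves by 0.9 kcal/mol, which is within the allowance of 0.9 kcal/mol; the pair's order holds: the 2-pyridyl member has the lower barrier in the gas phase and in the conductor-like model of acetonitrile.

How often such an estimate holds was counted on some computed cases of the class; for further cases it may hold less often.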